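`C[S@@:7](=O)CC#N.Clc1ccc([C:1](=[O:8])[O:9][OH:2])cc1`

Three groups sit on the reacting sulfur S7 of the sulfoxide: a methyl group, an oxo oxygen and a cyanomethyl group, whose methylene carbon links S7 to the cyano group. S7 is drawn with a defined configuration. The peracid carries its peroxy group on the carbonyl carbon C1, and C1 also bears the carbonyl oxygen O8 and a benzene ring with chlorine para to C1. Within the peroxy group, O9 is bonded to C1 and to O2, and O2 bears the hydrogen H2. The reaction reads `C[S@@:7](=O)CC#N.Clc1ccc([C:1](=[O:8])[O:9][OH:2])cc1>>C[S@@:7](=O)(CC#N)=[O:2].Clc1ccc([C:1]([OH:8])=[O:9])cc1`. As drawn, from left to right, this step is an oxidation of a sulfoxide to a sulfone by a peracid. The barrier is computed for the neutral sulfoxide and the neutral peracid in the gas phase, so it gives no rate, and this step alone does not show how a sulfoxide compares with its sulfide.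

Two bonds form and two break. S7-O2 forms and O2-O9 breaks, which hands O2, the peroxy atom that bears H2, to the sulfur, while its neighbour O9 remains with the carbonyl carbon. O2-H2 breaks and H2-O8 forms in the same step, a transfer of H2 from the peroxy group to the carbonyl oxygen. At the carbon, C1-O8 drops to a single bond and O9-C1 rises to a double bond. In the sulfone `C[S:7](=O)(=[O:2])CC#N`, S7 now bears two oxo oxygens, one of them O2. In the carboxylic acid `[O:9]=[C:1]([OH:8])c1ccc(Cl)cc1`, O8 is the hydroxyl oxygen and O9 the carbonyl oxygen.

Barriers from the separated molecules, in electronic energy, in the gas phase, on geometries optimised at B3LYP-D3(BJ)/def2-SVP. From M06-2X/def2-TZVP to ωB97M-V/def2-TZVP this step's barrier goes from 22.7 kcal/mol to 19.3 kcal/mol: by -3.4 kcal/mol. For that change the class's median is -3.4 kcal/mol over 44 steps computed alike; eight of ten lie between -3.8 kcal/mol and -3.1 kcal/mol; this step lies inside that span. What carries over to a next step computed alike is the barrier at M06-2X/def2-TZVP plus the class's median, with an allowance of 0.4 kcal/mol, as an estimate of the barrier at ωB97M-V/def2-TZVP: eight of ten or more of the counted steps lay inside. On this step itself the barrier at M06-2X/def2-TZVP lies 3.4 kcal/mol from the one at ωB97M-V/def2-TZVP; the median added brings it to 19.3 kcal/mol, 0.0 kcal/mol away: within the allowance. This step is one of the 44 steps counted.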